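Start with the drawings. The partner `CC(C)/[CH:5]=[S+:8]/[O-:2]` is the same sulfine in both reactions: C5 carries an isopropyl group and is joined to S8, and S8 carries O2. The alkene is `C[C:6](C)=[CH:1]OC(F)(F)F` in the trifluoromethoxy member and `C[C:6](C)=[CH:1]C=O` in the formyl member. In each alkene, C6 carries two methyl groups and C1 carries one hydrogen and the group that varies. Two bonds form, C5-C1 and O2-C6, and a ring of five atoms closes. The varied group therefore sits directly on C1, an atom that gains a new bond, and the two alkenes differ nowhere else.

The forecaster expected the formyl group to pull density out of the double bond and make C6 the natural site for O2 to attack. It expected any negative character at C1 to spread into the carbonyl. The forecaster reasoned that the oxygen on C1 in the trifluoromethoxy member would push density toward C6, and that it could offer no conjugation to negative character at C1. The forecaster concluded that the formyl member would have the lower barrier, and it guessed the size of the gap as well.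

The level is ωB97M-V/def2-TZVP//B3LYP-D3(BJ)/def2-SVP in the gas phase and the energies are given in electronic energy, unless something else is named; a barrier is counted from the separated molecules. On the ordering of the two members, the blind forecast that the formyl member would have the lower barrier holds: the barrier in electronic energy above the separated molecules at ωB97M-V/def2-TZVP//B3LYP-D3(BJ)/def2-SVP in the gas phase for the formyl member, 13.8 kcal/mol, is lower than that for the trifluoromethoxy member, 17.5 kcal/mol. The blind forecast of 4.0 kcal/mol for the gap by which the formyl member would lie below the other, both barriers taken in electronic energy above the separated molecules at ωB97M-V/def2-TZVP//B3LYP-D3(BJ)/def2-SVP in the gas phase, came out 0.3 kcal/mol too large, which counts as a hit. The barrier in electronic energy above the separated molecules at ωB97M-V/def2-TZVP//B3LYP-D3(BJ)/def2-SVP in the gas phase of the trifluoromethoxy member lies 3.7 kcal/mol above that of the formyl member. For the whole step, from the separate molecules to the ring, the reaction energy in electronic energy between the separate, relaxed molecules of the two sides at ωB97M-V/def2-TZVP//B3LYP-D3(BJ)/def2-SVP in the gas phase for the trifluoromethoxy member, -37.9 kcal/mol, is lower than that for the formyl member, -35.7 kcal/mol.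

Now the two transition states. The bond orders are of Wiberg's kind, in the IAO basis and the charges are IAO charges, at B3LYP-D3(BJ)/def2-SVP. The bonds to ask about are C5-C1, at the carbon with the varied group, and O2-C6, at the other end of the alkene. In the calculation, O2-C6 and C5-C1 are about equally far along at the transition state of the formyl member. Setting the members side by side, the mean share of their change in bond order that the two forming bonds have made at the transition state of the formyl member, 35%, and that at the transition state of the trifluoromethoxy member, 33%, are about the same, and the transition state is early in both members. On how evenly the two forming bonds change, the synchronicity at the transition state of the formyl member, 0.94, is larger than that at the transition state of the trifluoromethoxy member, 0.82.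

Next come the charges on the reacting atoms. At the carbon that carries the varied group, the charge on C1 at the transition state of the trifluoromethoxy member, -0.01 e, is more positive than that at the transition state of the formyl member, -0.24 e. On the sulfine side, the charge on C5 at the transition state of the formyl member, -0.23 e, is more positive than that at the transition state of the trifluoromethoxy member, -0.26 e, and the charge on O2 at the transition state of the trifluoromethoxy member, -0.75 e, is more negative than that at the transition state of the formyl member, -0.71 e. There remains C6, the carbon with the two methyl groups, where the charge on C6 at the transition state of the formyl member, 0.16 e, is more positive than that at the transition state of the trifluoromethoxy member, 0.11 e. Does the charge on C6 at the transition state go along with the barrier?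

In this pair the lower barrier in electronic energy above the separated molecules at ωB97M-V/def2-TZVP//B3LYP-D3(BJ)/def2-SVP in the gas phase goes with the more positive charge on C6 at the transition state.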